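Both paths start from the same two molecules, `O=[C:8]=[C:4](F)F` and `CO[C:3]#[CH:2]`. One has C8 carrying the oxygen and C4 carrying two fluorines, with a double bond between these two carbons. The other has C3 carrying the methoxy group and C2 carrying the hydrogen, with a triple bond between them. Both products hold a four-membered ring with a carbonyl group, two fluorines on one ring carbon and a methoxy group on another. On both paths two new carbon-carbon bonds form, and C4-C8 drops to a single bond. The triple bond between C3 and C2 ends as a double bond.

Where, then, is the fork? It lies in the pairing of the carbons. C3 is the substituted carbon, C2 the unsubstituted one, and C8 the carbonyl carbon. The substituted carbon to carbonyl carbon path is `O=[C:8]=[C:4](F)F.CO[C:3]#[CH:2]>>CO[C:3]1=[CH:2][C:4](F)(F)[C:8]1=O`. Here C8-C3 forms and C4-C2 forms, and `COC1=CC(F)(F)C1=O` has the ring carbon with the methoxy group bonded directly to the carbonyl carbon. The unsubstituted carbon to carbonyl carbon path is `O=[C:8]=[C:4](F)F.CO[C:3]#[CH:2]>>CO[C:3]1=[CH:2][C:8](=O)[C:4]1(F)F`. Here C8-C2 forms and C4-C3 forms, and `COC1=CC(=O)C1(F)F` has the unsubstituted ring carbon joined to the carbonyl carbon, while the ring carbon with the methoxy group is joined to the carbon with the two fluorines.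

For the bonds along these paths, bond orders are Wiberg bond orders in the IAO basis, at B3LYP-D3(BJ)/def2-SVP. Three things stand open: how far the new bonds have come at each transition state, how high each barrier is, and what sets the two transition states apart.

What does the saddle point of the substituted carbon to carbonyl carbon path look like? The optimised structure has C4-C2 at 2.71 Å and C8-C3 at 1.97 Å at the transition state of the substituted carbon to carbonyl carbon path. In the calculation, C8-C3 has covered 32% of the way to its product bond order, and C4-C2 has covered 8% of the way to its product bond order.

And the saddle point of the other path, with its partners exchanged? This structure has C4-C3 at 3.01 Å and C8-C2 at 2.11 Å at the transition state of the unsubstituted carbon to carbonyl carbon path. Here, C8-C2 has covered 25% of the way to its product bond order, and C4-C3 has covered 3% of the way to its product bond order.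

How high is each barrier? Both paths begin at the same two molecules, and the energies can now come in. Unless the sentence names something else, read every energy as electronic energy at ωB97M-V/def2-TZVP on geometries from B3LYP-D3(BJ)/def2-SVP in the gas phase and every barrier as measured from the separated molecules. Setting the two saddle points side by side, from the unsubstituted carbon to carbonyl carbon path to the substituted carbon to carbonyl carbon path the barrier in electronic energy above the separated molecules at ωB97M-V/def2-TZVP//B3LYP-D3(BJ)/def2-SVP in the gas phase goes up by 3.9 kcal/mol, from 2.9 kcal/mol to 6.8 kcal/mol. The unsubstituted carbon to carbonyl carbon path is favoured over the substituted carbon to carbonyl carbon path, of the paths computed.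

Where do the two saddle points lie on the way from the separated molecules to the rings? The transition state is early in both paths.

On each path one new bond runs to C8 and one to C4. Which of these has come further at the saddle point? C8-C3 is further along than C4-C2 at the transition state of the substituted carbon to carbonyl carbon path. On the other path, C8-C2 is further along than C4-C3 at the transition state of the unsubstituted carbon to carbonyl carbon path.

What of the two rings at the end of the paths? Each has the same atoms in a different arrangement. The reaction energy in electronic energy between the separate, relaxed molecules of the two sides at ωB97M-V/def2-TZVP//B3LYP-D3(BJ)/def2-SVP in the gas phase on the substituted carbon to carbonyl carbon path, -84.4 kcal/mol, is higher than that on the unsubstituted carbon to carbonyl carbon path, -86.1 kcal/mol.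

And the barriers at the level of the geometries? The barrier in electronic energy above the separated molecules at B3LYP-D3(BJ)/def2-SVP in the gas phase on the unsubstituted carbon to carbonyl carbon path, -2.3 kcal/mol, is lower than that on the substituted carbon to carbonyl carbon path, 2.8 kcal/mol.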